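Here is the step as drawn: `c12c(oc(n1C[N:8](C1CC1)Cc1ncccc1)=O)cc(Cl)cc2.[CH3:3][Br:5]>>O=c1oc2cc(Cl)ccc2n1C[N@@+:8](Cc1ccccn1)(C1CC1)[CH3:3].[Br-:5]`. I look at N8. It carries three groups: a cyclopropyl ring, a methylene joined to a pyridine ring, and a methylene joined to the ring nitrogen of the fused, chlorinated ring system. I look at C3. It is a methyl carbon, with three hydrogens and Br5 on it. N8 is neutral in the reactant and bears a positive formal charge in the product. Br5 ends up as a bromide anion. One bond forms and one breaks: N8-C3 forms, and C3-Br5 breaks. I commit to that reading.

The drawing shows a substitution of halide by a tertiary amine.

What would the structures alone suggest? The forecaster expected a poorer nucleophile at N8 than in a simple trialkylamine. It reasoned that the cyclopropyl group would hold the lone pair more tightly. It thought that the withdrawing ring on the methylene would weaken N8 further. The forecaster reasoned that bromide should be a good leaving group. It judged that contacts between the substrate and the departing bromide would ease the electronic barrier. The forecaster argued that joining two molecules into one would carry a large free-energy penalty. It reasoned that the barrier would be that penalty on top of the electronic barrier. The forecaster expected a fairly late transition state. It expected a clear stretch of C3-Br5 there. It expected N8-C3 to be clearly formed but short of its final length.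

Now the transition state. GFN2-xTB supplied the Wiberg bond orders and the charges. In the reactant I read a C3-Br5 distance of 1.94 Å in the path's first minimum; in the product I read an N8-C3 distance of 1.49 Å at the path's product end. The saddle point shows lengths of 1.95 Å for N8-C3 and 2.47 Å for C3-Br5 in the transition state. For the forming bond, the guess of 2.10 Å for N8-C3 proved 0.15 Å too long. The guess of 2.46 Å for C3-Br5 proved 0.01 Å too short. The two reacting bonds there carry a bond order of 0.38 for N8-C3 and a bond order of 0.56 for C3-Br5.

Which partner gives electrons? The substrate has given up charge at the saddle point, and the bromomethane has taken up charge at the transition state.

Now the height of the step. Gas-phase free energy (low modes after Grimme, at 298 K and 1 atm) is meant, measured from the separate molecules, where nothing else is named. Behind the coordinates and energies stands a neural network potential, OrbMol v2. This step carries a 41.9 kcal/mol barrier. The blind guess of 30.0 kcal/mol for the barrier lay 11.9 kcal/mol too low. The barrier comes from a single starting conformer. The potential approximates ωB97M-V/def2-TZVPD.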